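The bonds to be made and broken are named by the atom labels of the drawn reaction, `CC[C:4](C)=[N+:2]=[N-:3].C[Se][CH:9]=[CH2:1]>>CC[C@:4]1(C)[N:2]=[N:3][C@H:9]([Se]C)[CH2:1]1`. The step drawn here, read from left to right, is a 1,3-dipolar cycloaddition of a diazo compound to an alkene. The left side holds two molecules. The diazo compound `CC[C:4](C)=[N+:2]=[N-:3]` contains the chain C4, N2 and N3, with C4-N2 and N2-N3 drawn as double bonds, a formal positive charge on N2 and a formal negative charge on the terminal N3. C4 carries a methyl and an ethyl group. The alkene `[CH2:1]=[CH:9][Se]C` is methyl vinyl selenide: its double bond C1-C9 joins the methylene end, C1, to C9, which bears one hydrogen and the methylselanyl group. The right side holds one molecule, `CC[C@@:4]1(C)[CH2:1][C@@H:9]([Se]C)[N:3]=[N:2]1`. Two bonds form: C4-C1 joins the diazo carbon to the methylene end of the alkene, and N3-C9 joins the terminal nitrogen to the carbon bearing selenium. C4-N2 drops to a single bond, and C1-C9 drops to a single bond. In the product, N2 and N3 are neutral atoms linked by a double bond. This molecule contains a ring of five atoms, in the sequence C4, N2, N3, C9, C1. C4 and C9 are stereocentres, each drawn with a defined configuration. The level is B3LYP-D3(BJ)/def2-SVP in the gas phase, for geometries and harmonic frequencies too; both reaction energies are taken between the separate, relaxed molecules of the two sides, the reactant side's energy being taken off the product side's; in this class two molecules become one. This step's reaction energy: -36.9 kcal/mol in electronic energy, -32.2 kcal/mol with zero-point energy; the correction is +4.7 kcal/mol. Zero-point energy is what vibrations hold even at absolute zero; one molecule made from two has more vibrations than the two had together. Whatever the class, over 22,029 computed steps in which two molecules become one, the largest with 28 non-hydrogen atoms, the correction has a median of +4.5 kcal/mol, and four in five lie between +3.4 kcal/mol and +5.6 kcal/mol; so a step of no known class is estimated by its electronic reaction energy plus 4.5 kcal/mol, with 1.1 kcal/mol as the margin. That margin comes from the classes counted, most of them cycloadditions, and holds less often outside them. Counting this class alone, 719 steps give a median correction of +4.9 kcal/mol, four in five between +4.1 kcal/mol and +5.6 kcal/mol; this step's own correction lies inside that range. The finer rule puts the reaction energy with zero-point energy of a further step of the class at its electronic reaction energy plus 4.9 kcal/mol, margin 0.8 kcal/mol, as far as that range reaches from the median; it is the correction's spread that the margin measures: how accurate the reaction energy is at this level is another matter. The coarser rule, worked on this step, gives -32.4 kcal/mol where the calculation has -32.2 kcal/mol: 0.2 kcal/mol apart, inside the coarser rule's margin of 1.1 kcal/mol. By the class's rule the estimate is -36.9 kcal/mol plus 4.9 kcal/mol, or -32.0 kcal/mol: a gap of 0.2 kcal/mol to the computed -32.2 kcal/mol, inside that rule's margin of 0.8 kcal/mol; here the two rules come equally near.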